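`C[C@H](c1ccccc1)N1C(=O)[O:4][C@:5](Cc2ccccc2)([C:8](=[O:1])[NH:2][c:6]2cc3ccccc3c[cH:3]2)C1=O`

At the left end of the drawing, a methyl group and a phenyl ring share one carbon, and that carbon is bonded to the nitrogen of a ring made up of this nitrogen, two carbonyl carbons, O4 and C5. C5 carries a benzyl group and C8. C8 bears O1 and is bonded to N2, and N2 holds H2 and a naphthyl group attached through C6. The moving part is C8-N2. The step is a turn around the bond from carbon to nitrogen of an N-aryl amide. The side of O1 is held by H2 before the turn and by C6 after the turn. The source of the energies and coordinates is OrbMol v2 (a neural network potential).

The forecaster, given the kind of step, the drawing and a short note on the start but no number, took the start for the less usual amide form, with H2 beside O1 and the naphthyl group pushed through C6 toward the fully substituted C5. It reasoned that C5, with its benzyl group and two ring bonds, forced the aryl ring to twist out of the amide plane, whereas the end, with C6 beside O1, let that ring lie nearly flat. It added a short contact between O1 and the ortho hydrogen on C3, together with a weak hydrogen bond from H2 to O4 or to a neighbouring ring carbonyl oxygen, and judged the end clearly lower. The barrier, it thought, came from losing the donation of the nitrogen lone pair into the C8-O1 carbonyl, a donation already weakened by competition from the aryl ring and slightly strengthened by the electron-poor ring next to C8. It then took its figure for the normal form, removed the energy gap of the strained start, and allowed a little more for steric relief in the twisted saddle. At the saddle it pictured C8-N2 losing its partial double-bond character and stretching, with the nitrogen pyramidalised.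

Barriers start from the starting minimum, in gas-phase electronic energy, unless noted. The computation finds a barrier of 12.9 kcal/mol in electronic energy. The barrier is that of one starting conformer. Thermal treatment gives 11.8 kcal/mol as the free energy of activation at 298 K and one atmosphere (low modes after Grimme). The calculation also gives a barrier of 17.5 kcal/mol in electronic energy for the way back. The end lies 4.6 kcal/mol below the start in electronic energy. In free energy at 298 K, the end minus the start is -5.1 kcal/mol. OrbMol v2 stands in for ωB97M-V in def2-TZVPD. At the transition state C8-N2 stands at 1.43 Å; it is 1.36 Å before the turn and 1.36 Å after the turn. Before the turn the total of the bond angles around N2 is 357°, at the transition state about 345°, after the turn 357°. Just one of the two paths over the top was computed. C8-O1 measures 1.19 Å at the transition state, against 1.21 Å before the turn and 1.21 Å after the turn. C8-C5 stays at 1.54 Å throughout. The torsion O1-C8-N2-H2 goes from about 0° before the turn to 80° at the saddle point and to about -170° after the turn. Before the turn the torsion O1-C8-N2-C6 is about -160°, at the transition state -54°, after the turn about -10°. At the saddle point both groups on N2 lean toward O1, one on each face of the carbonyl plane. At the transition state H2···O4 stands at 3.4 Å; it is 3.8 Å before the turn and 2.1 Å after the turn. A turn about C5-C8 comes with the motion, and a turn about N2-C6 comes with the motion. The twist about N2-C6 (zero when flat) moves from about 70° through about 35° at the transition state to about 45°. After the turn the naphthyl ring is thus further from flat than the forecaster expected.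

The guess for the barrier in electronic energy, 11.5 kcal/mol, ended up 1.4 kcal/mol too low. For end minus start in electronic energy the guess stood at -6.0 kcal/mol, 1.4 kcal/mol too low. The guess of 1.43 Å for the axis at the saddle point met the computed value.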